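Bonds to make and break, by label, straight from the drawing: `[N-:8]=[N+:3]=[O:4].COc1ccccc1C[C:7]#[CH:2]>>COc1ccccc1C[c:7]1[o:4][n:3][n:8][cH:2]1`. The step drawn here, read from left to right, is a 1,3-dipolar cycloaddition of nitrous oxide to an alkyne. Two bonds form, O4-C7 at the substituted alkyne carbon and N8-C2 at the carbon with the hydrogen, and no bond breaks outright. O4-N3, double in nitrous oxide, drops to a single bond. C7-C2 is a triple bond in the alkyne and a ring bond in the product. Nitrous oxide is a chain of three atoms: N8 at one end with the formal negative charge, N3 in the middle with the formal positive charge, and O4 at the other end, uncharged. The alkyne is terminal: C2 carries the hydrogen, and C7 carries a methylene group that links it to a benzene ring. That benzene ring has a methoxy group on the carbon next to the one bearing the methylene. The product's new five-membered ring runs from C7 through O4, N3, N8 and C2 and back to C7. The structures are the gas-phase ones throughout, and a solvent model is laid on them in single-point calculations; one level serves throughout, B3LYP-D3(BJ)/def2-SVP, and the energies are electronic; the zero of every barrier is the separated molecules. In the gas phase this step's barrier is 21.7 kcal/mol; in a conductor-like polarizable continuum model of toluene it is 22.8 kcal/mol: the change of medium shifts the barrier by +1.1 kcal/mol. Among the steps counted for the class, 99 in all, the shift of the barrier has +1.0 kcal/mol as its median and +0.8 kcal/mol to +1.3 kcal/mol as the span of eight in ten; this step, itself counted, lies within that span. Where a further step of this class comes in, the estimate of the barrier in the conductor-like model of toluene is the value in the gas phase plus 1.0 kcal/mol, plus or minus 0.3 kcal/mol, the span's greatest distance from the median; that margin is on the change of medium alone. Worked through for this step, 21.7 kcal/mol plus 1.0 kcal/mol equals 22.7 kcal/mol; computed in the conductor-like model of toluene, the barrier is 22.8 kcal/mol; the two lie 0.1 kcal/mol apart, inside the margin; the barrier in the gas phase, left as it is, lies 1.1 kcal/mol from the value computed in the conductor-like model of toluene.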